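In `[CH:6]#[N+:3][CH2-:4].CO[C:2]#[C:7]C>>CO[C:2]1=[C:7](C)[CH2:4][N:3]=[CH:6]1`, the bonds C6-C2 and C4-C7 have to be made, and no bond has to be broken outright: C2-C7 drops from a triple to a double bond. C6 is the terminal carbon, joined to N3 by a triple bond. C4 is the methylene end and carries the negative formal charge, while N3 carries the positive one. In the other partner, C2 bears the methoxy group and C7 bears the methyl group. The new bonds therefore join C6 to the methoxy-bearing carbon and C4 to the methyl-bearing carbon. The product is a five-membered ring of C2, C7, C4, N3 and C6, with one double bond between C2 and C7 and another between N3 and C6.

As drawn, from left to right, this step is a 1,3-dipolar cycloaddition of a nitrile ylide to an alkyne.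

The saddle point and the minima on both sides were optimised at B3LYP-D3(BJ)/def2-SVP, and every other level taken up below is a single point on those structures. How high is the barrier at the level of the geometry? What reaction energy comes with it? By how much does the barrier differ at each of the other levels?

Energies are given in electronic energy at B3LYP-D3(BJ)/def2-SVP in the gas phase, unless something else is named, and a barrier is counted from the complex of the two partners.

For the saddle point, the calculation gives a 14.0 kcal/mol barrier in electronic energy above the complex of the two partners at B3LYP-D3(BJ)/def2-SVP in the gas phase. The step as a whole comes with a reaction energy of -91.9 kcal/mol in electronic energy between the minima at the two ends of the path at B3LYP-D3(BJ)/def2-SVP in the gas phase.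

The functional stays and the basis set changes in the next level. This single point yields a 14.0 kcal/mol barrier in electronic energy above the complex of the two partners at B3LYP-D3(BJ)/def2-TZVP//B3LYP-D3(BJ)/def2-SVP in the gas phase. For the whole step it yields a reaction energy of -88.3 kcal/mol in electronic energy between the minima at the two ends of the path at B3LYP-D3(BJ)/def2-TZVP//B3LYP-D3(BJ)/def2-SVP in the gas phase. In electronic energy in the gas phase, the change from B3LYP-D3(BJ)/def2-SVP to B3LYP-D3(BJ)/def2-TZVP//B3LYP-D3(BJ)/def2-SVP moves the barrier, counted from the complex of the two partners, by 0.0 kcal/mol, which counts as about the same.

The basis set now stays and the functional changes. Here the saddle point carries a 14.9 kcal/mol barrier in electronic energy above the complex of the two partners at M06-2X/def2-TZVP//B3LYP-D3(BJ)/def2-SVP in the gas phase. The step then has a reaction energy of -92.1 kcal/mol in electronic energy between the minima at the two ends of the path at M06-2X/def2-TZVP//B3LYP-D3(BJ)/def2-SVP in the gas phase. In electronic energy in the gas phase, the change from B3LYP-D3(BJ)/def2-SVP to M06-2X/def2-TZVP//B3LYP-D3(BJ)/def2-SVP moves the barrier, counted from the complex of the two partners, by 0.9 kcal/mol, which counts as about the same.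

Another functional on that basis set comes next. Its single point yields a 14.6 kcal/mol barrier in electronic energy above the complex of the two partners at ωB97M-V/def2-TZVP//B3LYP-D3(BJ)/def2-SVP in the gas phase. The step comes with a reaction energy of -97.1 kcal/mol in electronic energy between the minima at the two ends of the path at ωB97M-V/def2-TZVP//B3LYP-D3(BJ)/def2-SVP in the gas phase. In electronic energy in the gas phase, the change from B3LYP-D3(BJ)/def2-SVP to ωB97M-V/def2-TZVP//B3LYP-D3(BJ)/def2-SVP moves the barrier, counted from the complex of the two partners, by 0.6 kcal/mol, which counts as about the same.

The last level to take up has that basis set as well. The saddle point here carries a 16.2 kcal/mol barrier in electronic energy above the complex of the two partners at ωB97X-D/def2-TZVP//B3LYP-D3(BJ)/def2-SVP in the gas phase. For the whole step there is a reaction energy of -96.5 kcal/mol in electronic energy between the minima at the two ends of the path at ωB97X-D/def2-TZVP//B3LYP-D3(BJ)/def2-SVP in the gas phase. In electronic energy in the gas phase, the change from B3LYP-D3(BJ)/def2-SVP to ωB97X-D/def2-TZVP//B3LYP-D3(BJ)/def2-SVP raises the barrier, counted from the complex of the two partners, by 2.1 kcal/mol.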